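`C[CH:5]=[N+:2]=[N-:1].CC[C:3]#[C:8]C`

What happens to the barrier when the ethyl group on C3 of the triple bond in this reaction gives way to a methylthio group?

Let us start from the drawings. The ethyl member is `C[CH:5]=[N+:2]=[N-:1].CC[C:3]#[C:8]C>>CC[C:3]1=[C:8](C)[C@H:5](C)[N:2]=[N:1]1`, and the methylthio member is `C[CH:5]=[N+:2]=[N-:1].CS[C:3]#[C:8]C>>CS[C:3]1=[C:8](C)[C@@H:5](C)[N:2]=[N:1]1`. In both, `C[CH:5]=[N+:2]=[N-:1]` meets a partner with a triple bond between C3 and C8: `C[C:8]#[C:3]CC` carries the ethyl group on C3, `C[C:8]#[C:3]SC` carries the methylthio group there, and each has a methyl group on C8. Two bonds form, C5-C8 and N1-C3, and a ring closes through C3, C8, C5, N2 and N1. The changed group sits directly on C3, an atom that gains a bond.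

That leaves several open questions. How high is each barrier? How far has N1-C3, the bond at the changed atom, come in each member, and how far has C5-C8 come? How evenly do the two bonds change, and where does the step end?

Begin with the energies. Here the level is ωB97M-V/def2-TZVP//B3LYP-D3(BJ)/def2-SVP in the gas phase, energies are told in electronic energy and a barrier is measured from the separated molecules, save where something else is named. In the calculation, going from the ethyl member to the methylthio member lowers the barrier in electronic energy above the separated molecules at ωB97M-V/def2-TZVP//B3LYP-D3(BJ)/def2-SVP in the gas phase by 3.1 kcal/mol, from 17.5 kcal/mol to 14.4 kcal/mol.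

Now take the transition state of each member, where the reacting atoms form a ring of five atoms. By bond order is meant the Wiberg bond order in the IAO basis, at B3LYP-D3(BJ)/def2-SVP. Look at N1-C3 on the changed atom, then at C5-C8. The two members are about the same in the mean share of their change in bond order that the two forming bonds have made, the share of its change in bond order that C5-C8 has made and the share of its change in bond order that N1-C3 has made, all at the transition state. Where on the path do these saddle points stand? The transition state is early in both members.

How evenly do the two new bonds change? The synchronicity at the transition state of the ethyl member, 0.89, is larger than that at the transition state of the methylthio member, 0.79.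

And where does the step end? The reaction energy in electronic energy between the separate, relaxed molecules of the two sides at ωB97M-V/def2-TZVP//B3LYP-D3(BJ)/def2-SVP in the gas phase for the ethyl member, -58.4 kcal/mol, and that for the methylthio member, -58.5 kcal/mol, are about the same.

How do the two barriers look with the method used for the geometries? The barrier in electronic energy above the separated molecules at B3LYP-D3(BJ)/def2-SVP in the gas phase for the methylthio member, 11.4 kcal/mol, is lower than that for the ethyl member, 14.4 kcal/mol.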